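`C[Se@:4](=[O:9])[C@:3](C)(c1ccccc1)[CH3:8]`

Selenium Se4 carries a methyl group and the oxygen O9, and its remaining neighbour, C3, is a carbon with no hydrogen, bearing a phenyl ring, a methyl group and the methyl carbon C8, whose hydrogen H8 is the one named: `C[Se@:4](=[O:9])[C@:3](C)(c1ccccc1)[CH3:8]>>C[Se:4][OH:9].C[C:3](c1ccccc1)=[CH2:8]`. The step drawn here, read from left to right, is a selenoxide syn elimination.

The reactant `C[Se@](=O)C(C)(C)c1ccccc1` is one neutral molecule, drawn with a selenium-oxygen double bond and no formal charges, and with a defined configuration at Se4. Five atoms take part in the change: O9, Se4, C3, C8 and H8. O9 is bonded to Se4, Se4 to C3 and C3 to C8, so O9 and C8 stand at the two ends of a chain of four heavy atoms, and H8 passes between those two ends. The phenyl ring, the unlabelled methyl group on C3 and the methyl group on Se4 each keep their bonds, and the six-membered ring stays intact as drawn.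

Two bonds break: H8-C8 breaks, and C3-Se4 breaks. One bond forms: H8-O9 forms. C8-C3, a single bond in the reactant, rises to a double bond. One molecule gives two. In `C[Se:4][OH:9]`, Se4 now has two neighbours, its methyl group and O9, and the selenium-oxygen bond is drawn single, with O9 bearing the hydrogen. In `[CH2:8]=[C:3](C)c1ccccc1`, C3 bears the phenyl ring, the methyl group and the new double bond, and C8 is a methylene end.

Both barriers are electronic energies in the gas phase, counted from the reactant at its lowest located minimum, on geometries from B3LYP-D3(BJ)/def2-SVP. From M06-2X/def2-TZVP to ωB97M-V/def2-TZVP this step's barrier goes from 24.2 kcal/mol to 25.0 kcal/mol: by +0.8 kcal/mol. The class's own record, 57 steps computed alike: a median move of +0.8 kcal/mol, eight of ten from +0.4 kcal/mol to +1.1 kcal/mol: this step lies inside that span. For a next step of this class computed alike: add the class's median to the barrier at M06-2X/def2-TZVP and allow for 0.4 kcal/mol: in eight of ten or more of these steps the sum lay that near the barrier at ωB97M-V/def2-TZVP. For this step too the sum came within the allowance: 25.0 kcal/mol, 0.0 kcal/mol from its barrier at ωB97M-V/def2-TZVP; with nothing added the two barriers lie 0.8 kcal/mol apart; this step is itself among the 57 steps counted.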